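How does ethanol pass two hydrogens to this ketone, and how high is the climb?

Begin with what the drawing gives you: `C[CH2:9][OH:3].FC(F)[C:8](c1ccccn1)=[O:6]>>C[CH:9]=[O:3].FC(F)[C@H:8](c1ccccn1)[OH:6]`. On the left, C9 carries a methyl group, the hydroxyl oxygen O3 with its H3, and H9. In the ketone, C8 is double-bonded to O6, and it carries a difluoromethyl group and a pyridine ring, joined through the ring carbon next to the ring nitrogen. Comparing the two sides, H9-C8 and H3-O6 form, while H9-C9 and O3-H3 break. C9-O3 rises to a double bond, and C8-O6 drops to a single bond. As drawn, from left to right, this step is an uncatalysed transfer of two hydrogens from an alcohol to a carbonyl group.

Now take the structures alone, as a forecaster did. The forecaster argued that a transfer with no metal or acid to organise it would be costly. The forecaster thought the difluoromethyl group and the pyridine ring should make C8 a better hydride acceptor, but it judged ethanol a weak hydride source. On timing, the forecaster reasoned that O6 would pull H3 across easily. The forecaster judged the break of H9-C9 to be the hard part. The forecaster thought that H3-O6 would change ahead of H9-C8. The forecaster pictured a central transition state. The forecaster concluded that the path should run in two stages, with the proton moving and then the hydride.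

Now to the calculation: unless something else is named, barriers are counted from the complex of the two partners and given in electronic energy, in the gas phase, at B3LYP-D3(BJ)/def2-SVP. For what comes next, by bond order is meant the Wiberg bond order in the IAO basis. Watch the atoms H9 and H3 on the way up. 23% of the way along the stretch of the path in which the bonds change, the electronic energy at B3LYP-D3(BJ)/def2-SVP in the gas phase lies 15.6 kcal/mol above the complex of the two partners; H9-C8 measures 1.72 Å (bond order 0.11), H3-O6 measures 1.53 Å (0.14), H9-C9 measures 1.12 Å (0.82), O3-H3 measures 0.98 Å (0.73).

Where does the transition state lie? The transition state is reached at 51% of the stretch of the path in which the bonds change.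

How high is that point? The climb comes out as a barrier that comes to 32.6 kcal/mol in electronic energy above the complex of the two partners at ωB97M-V/def2-TZVP//B3LYP-D3(BJ)/def2-SVP in the gas phase. Beside it stands a barrier that comes to 28.2 kcal/mol in electronic energy above the complex of the two partners at B3LYP-D3(BJ)/def2-SVP in the gas phase. The blind forecast of 32.0 kcal/mol for the barrier in electronic energy above the complex of the two partners at B3LYP-D3(BJ)/def2-SVP in the gas phase was 3.8 kcal/mol too high.

How far have the four bonds come at the transition state? At the transition state, H9-C8, H3-O6, H9-C9 and O3-H3 are about equally far along. The blind forecast that the transition state would be central holds: early or late is judged here by the bond orders: on average the four forming and breaking bonds have come 50% of their way at the transition state (early under 40%, late over 60%), which makes it central; the place on the way, in per cent of the stretch, is a second measure.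

Do the bonds change together or one after the other? H9-C8 is half changed at 50% of the stretch of the path in which the bonds change, and H3-O6 is half changed at 51% of that stretch. On their sequence, the blind forecast that H3-O6 would change before H9-C8 along the path stays open: the calculation does not settle it. The forecast that the path would run in two stages does not hold: along the path the bonds change in one stage.

Now look again at H9 and H3. 97% of the way along the stretch of the path in which the bonds change, the electronic energy at B3LYP-D3(BJ)/def2-SVP in the gas phase lies 11.7 kcal/mol above the complex of the two partners; H9-C8 measures 1.11 Å (bond order 0.84), H3-O6 measures 0.98 Å (0.76), H9-C9 measures 1.78 Å (0.07), O3-H3 measures 1.66 Å (0.11). At 97% of that stretch the path is not yet at its end: the energy there lies 12.8 kcal/mol above the minimum at the product end of the path. The calculation gives a reaction energy that comes to -1.1 kcal/mol in electronic energy between the minima at the two ends of the path at B3LYP-D3(BJ)/def2-SVP in the gas phase.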